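Let us begin with what the forecaster could see, and what it could not. It could see the structures, the bonds that change, the level, the medium and the question asked. It could see no number from the calculation. So put yourself in its place and take a look at the reaction, with labels on the reacting atoms: `C[C:1](=[CH2:3])[C:6](F)=[CH2:9].c1cncc(C[CH:2]=[O:4])c1>>C[C:1]1=[C:6](F)[CH2:9][O:4][C@@H:2](Cc2cccnc2)[CH2:3]1`. The step drawn here, read from left to right, is a hetero-Diels-Alder reaction of a diene with a heterodienophile. Partner A is `[CH2:3]=[C:1](C)[C:6](=[CH2:9])F`, which bears C1, C3, C6 and C9, and partner B is `[O:4]=[CH:2]Cc1cccnc1`, which bears C2 and O4.

What can you read off the drawing? C1 bears a methyl group and C6 bears a fluorine. C2 is the aldehyde carbon, and it bears a methylene group linked to a pyridine ring. Two bonds form, C3-C2 and C9-O4, and they close a ring of six atoms that contains the oxygen. In the drawn product C1-C6 rises to a double bond, while C3-C1, C6-C9 and C2-O4 each drop to a single bond.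

How high should the barrier be? The forecaster judged the aldehyde to be unactivated and the diene to be modestly electron-rich. It reasoned that no catalyst or solvent would help the step along. It also reasoned that the entropy lost in bringing two molecules together would add to the electronic barrier.

And the new bonds? The forecaster thought C2 would be the electrophilic end of the carbonyl group. It expected the oxygen to lag, so that C9-O4 would be considerably longer than C3-C2 at the transition state.

What should the transition state look like overall? The forecaster argued that the forming bonds would still be long and that the driving force would be moderate. It concluded that the transition state would be early.

Now leave the forecast behind and open the calculation. The transition state is exo, and its reacting atoms form a ring of six. The saddle point carries a single imaginary frequency of 592i cm-1. The path has a single stage.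

What about the carbon-carbon bond? The optimised structures have C3-C2 measuring 1.53 Å at the product end of the path and C3-C2 measuring 1.97 Å at the transition state. The forecast of 2.05 Å for C3-C2 was 0.08 Å too long, which counts as a hit.

Turn next to the carbon-oxygen bond, with C9-O4 measuring 1.41 Å at the product end of the path and C9-O4 measuring 2.11 Å at the transition state. The forecast of 2.45 Å for C9-O4 was 0.34 Å too long.

How far has each bond travelled? You need a scale for that question: bond orders are Wiberg bond orders in the IAO basis and charges are IAO charges, at B3LYP-D3(BJ)/def2-SVP. Among the new bonds, the bond order of C3-C2 at the transition state, 0.51, is larger than that of C9-O4, 0.32. Inside partner A you have a bond order of 1.33 for C1-C6 at the transition state, a bond order of 1.36 for C3-C1 and a bond order of 1.47 for C6-C9. The carbonyl group of partner B shows a bond order of 1.43 for C2-O4. Now look at the motion across the saddle point: C3-C2 makes up 75% of the stretching of the two forming bonds in the imaginary mode, and C9-O4 makes up 25% of the stretching of the two forming bonds in the imaginary mode. Measured against the two ends of the path, C3-C2 stands at 52% of its change in bond order at the transition state, and C9-O4 stands at 33% of its change in bond order. The two forming bonds have made 42% of their change in bond order on average. The blind forecast that the transition state would be early does not hold: the saddle point is central.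

Does charge pass between the partners? Partner A has given up 0.24 e of charge at the transition state, and partner B has taken up 0.24 e of charge at the transition state. You can follow it atom by atom. The aldehyde carbon has a charge of 0.28 e on C2 at the reactant end of the path and a charge of 0.16 e on C2 at the transition state. The oxygen has a charge of -0.38 e on O4 at the reactant end of the path and a charge of -0.47 e on O4 at the transition state. At the other end of the forming ring, the calculation has a charge of -0.33 e on C9 at the reactant end of the path and a charge of -0.18 e on C9 at the transition state.

Now the energies. What follows is free energy (harmonic, 1 M) at ωB97M-V/def2-TZVP on geometries from B3LYP-D3(BJ)/def2-SVP in the gas phase, with each barrier counted from the separated molecules, wherever nothing else is named.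

Which pairing of frontier orbitals lies closer? The gap from the HOMO of partner B to the LUMO of partner A at B3LYP-D3(BJ)/def2-SVP, 6.0 eV, is larger than the gap from the HOMO of partner A to the LUMO of partner B at B3LYP-D3(BJ)/def2-SVP, 5.6 eV.

What does it cost to bring the partners into their saddle-point shapes? The electronic distortion energy of partner B at B3LYP-D3(BJ)/def2-SVP in the gas phase, 16.9 kcal/mol, is smaller than that of partner A, 26.1 kcal/mol. Now set the attraction between them against that cost: the 26.1 kcal/mol of electronic energy to distort partner A, the 16.9 kcal/mol of electronic energy to distort partner B and the electronic interaction energy of -23.2 kcal/mol between them add up to the barrier of 19.8 kcal/mol in electronic energy above the separated molecules at B3LYP-D3(BJ)/def2-SVP in the gas phase.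

What do the two sides of the reaction look like against each other? You find a reaction energy of -11.1 kcal/mol at ωB97M-V/def2-TZVP//B3LYP-D3(BJ)/def2-SVP in the gas phase, in free energy (harmonic, 1 M), between the separate, relaxed molecules of the two sides.

And the climb itself, the question the forecaster started from? The calculation gives a 39.0 kcal/mol barrier at ωB97M-V/def2-TZVP//B3LYP-D3(BJ)/def2-SVP in the gas phase, in free energy (harmonic, 1 M), above the separated molecules. The blind forecast of 35.0 kcal/mol for the barrier in free energy (harmonic, 1 M) above the separated molecules at ωB97M-V/def2-TZVP//B3LYP-D3(BJ)/def2-SVP in the gas phase was 4.0 kcal/mol too low.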